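`C[C:9]#[N+:3][N-:6]/[CH:4]=[N:7]/c1ccc(F)cc1`

A: A methyl group sits on C9 and a para-fluorophenyl group on N7, the two ends of the chain in `C[C:9]#[N+:3][N-:6]/[CH:4]=[N:7]/c1ccc(F)cc1>>C[c:9]1[n:3][n:6][cH:4][n:7]1-c1ccc(F)cc1`.

B: And between those ends?

A: N3 carries the formal positive charge, N6 the formal negative charge, and C4 a single hydrogen. C9 is triple-bonded to N3, and C4 is double-bonded to N7.

B: What must change?

A: C9-N7 forms, and the ring that closes has five atoms: C9, N3, N6, C4 and N7. N6-C4 gains double-bond character and C4-N7 drops to a single bond. C9-N3 is triple as drawn on the left and a ring bond on the right.

The step drawn here, read from left to right, is a ring closure of an N-imidoyl nitrile imine to a 4H-1,2,4-triazole.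

B: Where was the geometry found?

A: The saddle point and the minima on both sides were optimised at B3LYP-D3(BJ)/def2-SVP in gas phase. Every other level is a single point on those geometries.

B: What stays open, then? How high is the barrier at each level, how far apart do the values lie, and what does each level give for the reaction energy?

A: Energies are given in electronic energy at B3LYP-D3(BJ)/def2-SVP in the gas phase and a barrier is counted from the reactant at its lowest located minimum, unless something else is named. For the ring closure, the calculation starts from a barrier of 6.2 kcal/mol at B3LYP-D3(BJ)/def2-SVP in the gas phase, in electronic energy, above the reactant at its lowest located minimum.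

B: Now the single points, one at a time.

A: The first of them yields a barrier of 6.4 kcal/mol at B3LYP/6-31G(d)//B3LYP-D3(BJ)/def2-SVP in the gas phase, in electronic energy, above the reactant at its lowest located minimum. The next comes to a barrier of 5.0 kcal/mol at B3LYP-D3(BJ)/6-31G(d)//B3LYP-D3(BJ)/def2-SVP in the gas phase, in electronic energy, above the reactant at its lowest located minimum.

B: And the remaining two levels?

A: One of them gives a barrier of 6.3 kcal/mol at PBE0-D3(BJ)/def2-SVP//B3LYP-D3(BJ)/def2-SVP in the gas phase, in electronic energy, above the reactant at its lowest located minimum. Last stands a barrier of 6.5 kcal/mol at M06-2X/6-311+G(d,p)//B3LYP-D3(BJ)/def2-SVP in the gas phase, in electronic energy, above the reactant at its lowest located minimum.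

B: Now the reaction energies, from the open chain to the finished ring.

A: The geometry's own level has a reaction energy of -48.8 kcal/mol at B3LYP-D3(BJ)/def2-SVP in the gas phase, in electronic energy, between the reactant and the product, each at its lowest located minimum. The single points bring a reaction energy of -48.3 kcal/mol at B3LYP/6-31G(d)//B3LYP-D3(BJ)/def2-SVP in the gas phase, in electronic energy, between the reactant and the product, each at its lowest located minimum, and then a reaction energy of -51.4 kcal/mol at B3LYP-D3(BJ)/6-31G(d)//B3LYP-D3(BJ)/def2-SVP in the gas phase, in electronic energy, between the reactant and the product, each at its lowest located minimum. The remaining two are a reaction energy of -53.9 kcal/mol at PBE0-D3(BJ)/def2-SVP//B3LYP-D3(BJ)/def2-SVP in the gas phase, in electronic energy, between the reactant and the product, each at its lowest located minimum and a reaction energy of -53.7 kcal/mol at M06-2X/6-311+G(d,p)//B3LYP-D3(BJ)/def2-SVP in the gas phase, in electronic energy, between the reactant and the product, each at its lowest located minimum.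

B: Back to the saddle point. How far does each single point stand from the geometry's own level?

A: In the same order as the barriers, in electronic energy in the gas phase, the change from B3LYP-D3(BJ)/def2-SVP to B3LYP/6-31G(d)//B3LYP-D3(BJ)/def2-SVP moves the barrier, counted from the reactant at its lowest located minimum, by 0.2 kcal/mol: the two values count as about the same. Next, in electronic energy in the gas phase, the change from B3LYP-D3(BJ)/def2-SVP to B3LYP-D3(BJ)/6-31G(d)//B3LYP-D3(BJ)/def2-SVP lowers the barrier, counted from the reactant at its lowest located minimum, by 1.2 kcal/mol.

B: And the last two?

A: For the third, in electronic energy in the gas phase, the change from B3LYP-D3(BJ)/def2-SVP to PBE0-D3(BJ)/def2-SVP//B3LYP-D3(BJ)/def2-SVP moves the barrier, counted from the reactant at its lowest located minimum, by 0.1 kcal/mol: the two values count as about the same. Finally, in electronic energy in the gas phase, the change from B3LYP-D3(BJ)/def2-SVP to M06-2X/6-311+G(d,p)//B3LYP-D3(BJ)/def2-SVP moves the barrier, counted from the reactant at its lowest located minimum, by 0.3 kcal/mol: the two values count as about the same.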